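`COC(=O)/C=C/c1ccc(F)[c:7]([N:2]([C:4]([CH:3]2CCCC[CH2:1]2)=[O:6])[CH2:5]c2ccc(-c3ccc(N(C)C)cc3)c(C#N)c2)c1`
`COc1cccc([CH2:10][N:14]([c:11]2c(Oc3ccccc3)ccn[cH:8]2)[C:13]([CH3:9])=[O:12])c1`

A benzene ring bearing a fluorine and, opposite that fluorine, a methyl ester on a two-carbon alkene chain is joined through its carbon C7 to the amide nitrogen N2; that nitrogen also holds the carbonyl carbon C4, which carries a cyclohexane ring through C3, and the methylene C5, which leads to a benzene ring bearing a nitrile and joined directly to a further benzene ring with a dimethylamino group at its far end: `COC(=O)/C=C/c1ccc(F)[c:7]([N:2]([C:4]([CH:3]2CCCC[CH2:1]2)=[O:6])[CH2:5]c2ccc(-c3ccc(N(C)C)cc3)c(C#N)c2)c1`, compound P. A pyridine ring with a phenoxy group next to its carbon C11 is joined through C11 to the amide nitrogen N14; that nitrogen also holds the acetyl carbon C13 and the methylene C10, which leads to a benzene ring with a methoxy group: `COc1cccc([CH2:10][N:14]([c:11]2c(Oc3ccccc3)ccn[cH:8]2)[C:13]([CH3:9])=[O:12])c1`, compound Q.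

OrbMol v2 (a neural network potential) produced energies and coordinates. Both drawings share one core, a nitrogen bonded to a carbonyl carbon, a benzyl methylene and a carbon of an aromatic ring. In each the step is a turn about the carbon-nitrogen bond in an N-aryl amide. At the moving part they differ in the group on the carbonyl carbon, the cyclohexane ring on C4 against the methyl C9 on C13, and in the neighbour on the aromatic ring, fluorine beside C7 against phenoxy beside C11. These molecules differ in more than the groups beside the axis. Let us walk through compound P first.

Before the turn C7 of compound P stands on the side of O6, and after the turn C5 does. The torsion O6-C4-N2-C5 of compound P reads 74° at the saddle point, against about -170° before the turn and about 5° after the turn. At the transition state the dihedral angle O6-C4-N2-C7 of compound P comes to -59°; it is about -5° before the turn and about -145° after the turn. At the saddle point C7 and C5 of compound P straddle the carbonyl plane and lean toward O6. What happens to the bond that turns? C4-N2 of compound P is 1.38 Å before the turn, 1.45 Å in the transition state and 1.39 Å after the turn. At the saddle point C4-O6 of compound P comes to 1.20 Å; it is 1.22 Å before the turn and 1.22 Å after the turn. What does the nitrogen do meanwhile? The total of the bond angles around N2 of compound P moves from 357° through about 340° at the transition state to 353°. The cyclohexane ring has its own motion to make. Before the turn the dihedral angle N2-C4-C3-C1 of compound P is about -80°, at the saddle point 58°, after the turn about 105°. A turn about C4-C3 of compound P comes with the motion. C4-C3 of compound P is 1.52 Å before the turn, 1.50 Å in the transition structure and 1.53 Å after the turn. The zero is the starting minimum, with gas-phase electronic energy. The path climbs over a barrier of 13.2 kcal/mol for compound P. One starting conformer of each molecule was followed. The step of compound P ends 2.4 kcal/mol above its start, and that end state faces a return barrier of compound P of 10.8 kcal/mol. OrbMol v2 stands in for ωB97M-V in def2-TZVPD.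

Now for compound Q, with its acetyl group and pyridine ring. Before the turn C10 of compound Q stands on the side of O12, and after the turn C11 does. The torsion angle O12-C13-N14-C10 of compound Q is about 0° before the turn, 71° at the saddle point and about 180° after the turn. The torsion O12-C13-N14-C11 of compound Q is about -175° before the turn, -67° in the transition state and about 5° after the turn. At the transition state C10 and C11 of compound Q straddle the carbonyl plane and lean toward O12. C13-N14 of compound Q reads 1.45 Å in the transition state, against 1.37 Å before the turn and 1.38 Å after the turn. C13-O12 of compound Q goes from 1.22 Å before the turn to 1.20 Å at the transition state and to 1.22 Å after the turn. C13-C9 of compound Q moves from 1.51 Å through 1.50 Å at the transition state to 1.51 Å. The total of the bond angles around N14 of compound Q goes from 360° before the turn to about 345° at the saddle and to 360° after the turn. The pyridine ring keeps its own angle to the amide throughout. The departure from flat about N14-C11 of compound Q is about 85° before the turn, about 70° in the transition structure and about 75° after the turn. Here the path crosses an 18.8 kcal/mol barrier for compound Q. The step of compound Q ends 2.8 kcal/mol above its start, leaving a return barrier of compound Q of 16.0 kcal/mol. Each molecule has one located transition state here, and others may exist. Now lay the energies of the pair together, cyclohexane ring on one carbonyl carbon and methyl on the other. Compound P passes over a barrier 5.6 kcal/mol lower than that of compound Q.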